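What has to be made and broken in `CO[C:6]([CH:5]=[CH2:7])=[CH2:1].C[C:2](C)=[S:4]>>CO[C:6]1=[CH:5][CH2:7][S:4][C:2](C)(C)[CH2:1]1`?

Two new bonds have to be made, C1-C2 and C7-S4, and no pair of bonded atoms comes apart. As drawn, from left to right, this step is a hetero-Diels-Alder reaction of a diene with a thiocarbonyl compound. The diene is `[CH2:7]=[CH:5][C:6](=[CH2:1])OC`: a chain of four carbons, C1, C6, C5 and C7, with double bonds between C1 and C6 and between C5 and C7. Both C1 and C7 are methylene ends, C5 carries one hydrogen, and C6 carries a methoxy group through its oxygen. The thiocarbonyl compound is `C[C:2](C)=[S:4]`: C2 is double-bonded to S4 and carries two methyl groups. In the step, C1-C6 drops to a single bond, C5-C7 drops to a single bond, and C2-S4 drops to a single bond. C6-C5 rises to a double bond. The product, `CO[C:6]1=[CH:5][CH2:7][S:4][C:2](C)(C)[CH2:1]1`, has a new six-membered ring of five carbons and one sulfur. In it S4 bears C2 and C7, C2 bears C1, S4 and two methyl groups, and C6 bears the methoxy group and the new double bond to C5.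

Both barriers are electronic energies in the gas phase, counted from the separated molecules, on geometries from B3LYP-D3(BJ)/def2-SVP. This step's barrier is 7.4 kcal/mol at B3LYP-D3(BJ)/def2-SVP and 10.8 kcal/mol at B3LYP-D3(BJ)/def2-TZVP: it moves by +3.4 kcal/mol. The moves of 148 steps computed alike in its class have the median +3.6 kcal/mol; eight of ten of those steps lie between +2.6 kcal/mol and +4.5 kcal/mol: this step lies inside that span. Take the barrier at B3LYP-D3(BJ)/def2-SVP of a next step computed alike and add the median of its class; the barrier at B3LYP-D3(BJ)/def2-TZVP should lie within 1.0 kcal/mol of that: it held in eight of ten or more of these steps. With no median added, this step's two barriers, 7.4 kcal/mol and 10.8 kcal/mol, are 3.4 kcal/mol apart; the sum with the median, 11.0 kcal/mol, is 0.2 kcal/mol off, within the allowance. This step belongs to the 148 steps counted.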